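`C[C:9]#[N+:6][CH-:7]/[C:3](C)=[N:1]/c1ccccc1F`

Bonds to make and break, by label: C9-N1 has to form, while C7-C3, C9-N6 and C3-N1 each change order, and no drawn bond breaks outright in this reaction: `C[C:9]#[N+:6][CH-:7]/[C:3](C)=[N:1]/c1ccccc1F>>C[c:9]1[n:6][cH:7][c:3](C)[n:1]1-c1ccccc1F`. As drawn, from left to right, this step is a ring closure of a C-imidoyl nitrile ylide to an imidazole.

Reactant, for my own reference: read it as an open chain of five atoms, C9, N6, C7, C3, N1. C9 carries a methyl group and is triple-bonded to N6. N6 is bonded to C7 and has the formal plus charge. C7 has the formal minus charge and bears one hydrogen. C7 is also bonded to C3, which carries a second methyl group and is double-bonded to N1. N1 bears a benzene ring with a fluorine on the ring carbon next to the point of attachment. C9 and N1 are the two ends of the chain, and they share no bond in the reactant.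

Now the changes, written with localised double bonds on the right-hand side. C9-N1 is the new bond, joining the two chain ends. C9-N6 drops from a triple to a double bond. C7-C3 rises to a double bond. C3-N1 drops to a single bond. The link between N6 and C7 is drawn single on both sides. No bond change touches the fluorinated ring, and no hydrogen changes place: left and right are isomers, one molecule in and one molecule out.

What is new in the product: a neutral five-membered ring made of those same five atoms, with both formal charges gone and N1 now bonded to C9, C3 and its benzene ring.

In this class one molecule passes through the saddle point; level, geometries and harmonic frequencies: B3LYP-D3(BJ)/def2-SVP; an ideal gas, 298.15 K, 1 atm; barriers count from the reactant at its lowest located minimum. The Gibbs free energy of activation is the electronic barrier plus the changes in zero-point energy and thermal enthalpy, plus the entropy term, which is minus the temperature times the change in entropy. This reaction's barrier: 1.3 kcal/mol in electronic energy, 2.1 kcal/mol in free energy; the correction is +0.8 kcal/mol. By itself the entropy term is +1.5 kcal/mol: on one molecule's way to the saddle point, translation and nearly all rotation stay as they were. 43 reactions of the class are counted: their median correction is +0.7 kcal/mol, and four of five run from +0.2 kcal/mol to +1.1 kcal/mol; here it lies inside that range. What to try on a further reaction of the class: add 0.7 kcal/mol, allow a margin of 0.5 kcal/mol; at least four cases in five stayed inside that. This reaction's own sum, 2.0 kcal/mol, misses the computed 2.1 kcal/mol by 0.1 kcal/mol: inside the margin.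

How often such an estimate holds was counted on some computed cases of the class; for further cases it may hold less often.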